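Which atoms bond to which in this step, and what does the calculation say about it?

Start with the drawing and its groups: `CC(C)(C)[CH:5]=[C:7]=O.O=[C:8]=[CH:2]Cl>>CC(C)(C)[C@H:5]1[C:7](=O)[C@H:2](Cl)[C:8]1=O`.

The step drawn here, read from left to right, is a [2+2] cycloaddition of two ketenes to a cyclobutane-1,3-dione.

On the left, tert-butylketene carries a tert-butyl group and one hydrogen on C5, which is double-bonded to C7, and C7 bears an oxygen atom. Chloroketene carries a chlorine atom and one hydrogen on C2, which is double-bonded to C8, and C8 bears an oxygen atom. On the right stands a single molecule, with a ring of four carbon atoms. C5-C8 is a new bond: the carbon with the tert-butyl group bonds to the oxygen-bearing carbon of chloroketene. C7-C2 is the other new bond: the oxygen-bearing carbon of tert-butylketene bonds to the carbon with the chlorine atom. C5-C7 drops to a single bond, and C2-C8 drops to a single bond. Each of C7 and C8 is now a ketone carbon of the ring, bonded to both C5 and C2. Each of C5 and C2 now has four single bonds, and the product is drawn with a defined configuration at both.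

All energies are electronic energies in the gas phase; a reaction energy is the difference between the separate, relaxed molecules of the two sides; the geometries come from B3LYP-D3(BJ)/def2-SVP and stay the same at both levels.

From B3LYP-D3(BJ)/def2-SVP to B3LYP-D3(BJ)/def2-TZVP this step's reaction energy goes from -33.9 kcal/mol to -26.7 kcal/mol; the shift is +7.2 kcal/mol.

Over 52 counted steps of this class, the same change of level shifts the reaction energy by +6.9 kcal/mol in the median, by +6.0 kcal/mol to +8.0 kcal/mol in eight of ten; this step is not among those counted; it lies inside that span.

With a further step of this class in hand, add 6.9 kcal/mol to the value at B3LYP-D3(BJ)/def2-SVP, and the result estimates that step's reaction energy at B3LYP-D3(BJ)/def2-TZVP, with a margin of 1.1 kcal/mol, as far as that span reaches from the median; such a margin covers the move from one level to the other and says nothing of the error left at the second.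

Worked on this step, -33.9 kcal/mol plus 6.9 kcal/mol makes -27.0 kcal/mol; the value computed at B3LYP-D3(BJ)/def2-TZVP is -26.7 kcal/mol; the two values lie 0.3 kcal/mol apart, inside the margin. With the geometries unchanged, a better level, ωB97M-V/def2-TZVP, gives this step a reaction energy of -32.9 kcal/mol.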